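`C[Si](C)(C)[C-:5]([CH:2]=[CH2:4])[N+:8](C)=[CH2:1]>>C[Si](C)(C)[C:5]1=[CH:2][CH2:4][CH2:1][N:8]1C`

`COc1ccccc1[C-:5]([CH:2]=[CH2:4])[N+:8](C)=[CH2:1]>>COc1ccccc1[C:5]1=[CH:2][CH2:4][CH2:1][N:8]1C`

The pair shown is made of two reactions of a single class: from left to right as drawn, a 1,5-electrocyclisation of a C-vinyl azomethine ylide each time.

The trimethylsilyl member and the 2-methoxyphenyl member share one open chain of reacting atoms, running C1, N8, C5, C2, C4. On the left-hand side of both, N8 carries a formal positive charge and a double bond to the methylene carbon C1, C5 carries a formal negative charge, and C2 is double-bonded to the methylene carbon C4. The right-hand side of each reaction is a neutral five-membered ring with one nitrogen in it. The new bond is C1-C4, which closes that ring; it joins two atoms that are unconnected on the left-hand side. No connection between two atoms is lost. C2-C4 drops to a single bond, N8-C1 drops to a single bond, C5-C2 rises to a double bond, and both formal charges are gone. The one group that is changed stands on C5: the trimethylsilyl member has a trimethylsilyl group there, bonded through silicon, and the 2-methoxyphenyl member has a 2-methoxyphenyl group, bonded through a ring carbon, with the methoxy group on the neighbouring ring position. On both sides of each reaction, that group stands directly on C5, an atom whose bond to C2 changes.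

For both members the reaction energy is taken between the reactant and the product, each at its lowest located minimum, right-hand side less left-hand side; reactants and products keep their gas-phase structures, and the solvent model is applied to these in a single-point calculation; a difference of 1.0 kcal/mol or less is too close to call; above that, the lower reaction energy is the more negative or less positive one; the four reaction energies are electronic energies, computed at B3LYP-D3(BJ)/def2-SVP.

The reaction energies in the gas phase are -41.0 kcal/mol (the trimethylsilyl member) and -36.6 kcal/mol (the 2-methoxyphenyl member); the two differ by 4.4 kcal/mol, with the trimethylsilyl member the lower.

The trimethylsilyl member has a reaction energy of -38.6 kcal/mol in a conductor-like polarizable continuum model of acetonitrile, the 2-methoxyphenyl member one of -35.6 kcal/mol; the trimethylsilyl member's reaction energy is the lower of the two, by 3.0 kcal/mol.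

The 2-methoxyphenyl member's reaction energy less the trimethylsilyl member's equals the energy of an exchange on paper, in which the 2-methoxyphenyl member's reaction runs forwards and the trimethylsilyl member's backwards.

On going from the gas phase to the conductor-like model of acetonitrile the reaction energy of the trimethylsilyl member shifts by +2.4 kcal/mol, the one of the 2-methoxyphenyl member by +1.0 kcal/mol; the difference between the two changes by 1.4 kcal/mol, from +4.4 kcal/mol to +3.0 kcal/mol.

The count for this class covers 122 pairs built from 78 reactions: a reaction energy shifts by 1.8 kcal/mol in the median, a difference by 0.7 kcal/mol (sizes only); eight in ten differences change by 1.5 kcal/mol at most; 107 pairs can be ranked in the gas phase, and in the conductor-like model of acetonitrile the ranking is unchanged in 93, reversed in 1 and lost, as too close, in 13; that count includes this pair.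

In the case of one more pair from this class, the difference in the gas phase serves as the estimate in the conductor-like model of acetonitrile, to within 1.5 kcal/mol eight times out of ten; the lower member stays the lower in 93 of 107 pairs that can be ranked; the 0.7 kcal/mol of a difference compares with 1.8 kcal/mol for a reaction energy on its own: at least double; whether the continuum model is right in itself, these counts do not say.

For this pair the rule is off by 1.4 kcal/mol, a miss within the 1.5 kcal/mol that covers eight pairs in ten; in the gas phase as in the conductor-like model of acetonitrile, the lower reaction energy belongs to the trimethylsilyl member.

How often such an estimate holds was counted on some computed cases of the class; for further cases it may hold less often.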